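A: The problem as set. The reaction is `C[CH:9]([O:7]N)[CH2:8][CH:6]=O>>C[CH:9]=[CH2:8].N[O:7][CH:6]=O`: one open-chain reactant, `C[CH:9]([CH2:8][CH:6]=O)[O:7]N`, gives two products, `[CH2:8]=[CH:9]C` and `N[O:7][CH:6]=O`. The convention of the answer comes next. Unless something else is named, an energy here is an electronic energy at B3LYP-D3/TZVP in the gas phase, and a barrier is counted from the reactant as the data set optimised it on its own. The energies are the RGD1 data set's own, at B3LYP-D3/TZVP; the set assigned the saddle point to this reaction with a trained classifier and reports no path followed from it at a DFT level; bond orders and charges are ours, at B3LYP-D3(BJ)/def2-SVP on the data set's geometries. How high is the barrier, and how long are C6-O7, C8-C6 and C9-O7 at the transition state?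

B: Begin with the drawn structures. Which bonds change?

A: In the reactant O7 is bonded to C9 and to the nitrogen. C9 carries a methyl group and is bonded to C8. C8 is bonded to the aldehyde carbon C6. In the products O7 is bonded to C6. C6-O7 forms, C8-C6 breaks and C9-O7 breaks. C9-C8 rises to a double bond, which is the alkene of the three-carbon product.

B: And the shape of the saddle point?

A: The four reacting atoms are C6, O7, C9 and C8, and they form a ring of four atoms.

B: What would a solver expect from the structures alone?

A: The forecaster reasoned that a four-membered cyclic arrangement is costly. It reasoned that two bonds must be given up while only one is made, so the barrier should be high. The forecaster thought that the aldehyde carbon would accept attack by the oxygen. It thought that the methyl group on the secondary carbon would support positive character as the oxygen departs. The forming carbon-oxygen bond was expected to be long, and the breaking carbon-oxygen bond was expected to be a little longer still.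

B: Then the energy. How high is the climb?

A: The calculation gives a barrier of 49.9 kcal/mol in electronic energy at B3LYP-D3/TZVP in the gas phase (above the reactant as the data set optimised it on its own). On the barrier, the blind forecast of 52.0 kcal/mol for the barrier in electronic energy at B3LYP-D3/TZVP in the gas phase (above the reactant as the data set optimised it on its own) came out 2.1 kcal/mol too high.

B: Where do the products stand, and what does the back reaction cost?

A: The calculation gives a reaction energy of 6.0 kcal/mol in electronic energy at B3LYP-D3/TZVP in the gas phase (between the molecules of the two sides, each as the data set optimised it on its own). For the way back it gives a 43.9 kcal/mol reverse barrier in electronic energy at B3LYP-D3/TZVP in the gas phase (above the separate products, each as the data set optimised it on its own).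

B: Now the geometry of the four-membered ring.

A: The calculated saddle point shows lengths of 1.62 Å for C6-O7 and 1.84 Å for C8-C6 and 2.06 Å for C9-O7 at the transition state. On the new bond, the forecast of 1.95 Å for C6-O7 came out 0.33 Å too long. On the bond from the oxygen to the secondary carbon, the forecast of 2.05 Å for C9-O7 came out 0.01 Å too short, which counts as a hit.

B: Lengths of unlike bonds are awkward to set side by side. How far has each bond come in bond order?

A: A definition is needed here: by bond order is meant the Wiberg bond order in the IAO basis, by charge the IAO charge, at B3LYP-D3(BJ)/def2-SVP on the data set's geometries. On each bond's share: C6-O7 has made 57% of its change in bond order at the transition state, C8-C6 has made 45% of its change in bond order, and C9-O7 has made 71% of its change in bond order. Of the two breaking bonds, at the transition state, C8-C6 is less advanced than C9-O7, because the bond order of C9-O7 at the transition state, 0.27, is smaller than that of C8-C6, 0.55.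

B: And the bond that becomes the alkene?

A: The calculation gives a C9-C8 bond order of 1.31 at the transition state.

B: The forecaster spoke of positive character on the secondary carbon. What are the charges?

A: The calculation gives a charge of 0.09 e on C9 and a charge of -0.35 e on O7. The other two ring atoms carry a charge of 0.34 e on C6 and a charge of -0.36 e on C8.

B: And the position of the saddle point overall?

A: On average the three forming and breaking bonds stand at 58% of their change in bond order, and this is a central transition state.

The answer: a barrier of 49.9 kcal/mol in electronic energy at B3LYP-D3/TZVP in the gas phase (above the reactant as the data set optimised it on its own); C6-O7 at 1.62 Å and C8-C6 at 1.84 Å and C9-O7 at 2.06 Å at the transition state.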